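Student: How high is the barrier for splitting `NC1=C(N)NNC1` into two fragments, and what does the transition state look like?

Tutor: Let us begin with what a forecaster thought on seeing only the structures. The forecaster pictured a five-membered ring falling apart into two pieces that both carry separated formal charges. It reasoned that neither piece would be well stabilised, so the fragmentation should cost a great deal of energy. The forecaster concluded that the transition state would therefore be late, and that both breaking bonds should be long there. It expected the carbon-nitrogen bond to be stretched further than the carbon-carbon bond, because the amino group next to it could assist that cleavage. The forecaster reasoned that the barrier should lie above that of an ordinary fragmentation into neutral products, and it guessed a value on those grounds.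

Now read the drawing for yourself. The labelled reactant is `N[C:7]1=[C:8](N)[CH2:2][NH:5][NH:3]1`. The ring as drawn has five atoms, and two of its bonds are given up: C2-C8 breaks and N3-C7 breaks. What is left is the chain of C2, N5 and N3, drawn as `[H]/[N:3]=[NH+:5]/[CH2-:2]`, and the unit of C7 and C8 with both amino groups, drawn as `N[C-:8]=[C:7]=[NH2+]`. In the first product C2 bears a formal negative charge and N5 a positive one. In the second, C8 is formally negative and the positive charge stands on the nitrogen attached to C7.

Take the geometry next. The carbon-carbon bond starts as C2-C8 measuring 1.51 Å at the reactant end of the path, and the optimised saddle point has C2-C8 measuring 2.31 Å at the transition state. For this distance, the forecast of 2.15 Å for C2-C8 came out 0.16 Å too short. The carbon-nitrogen bond starts as N3-C7 measuring 1.44 Å at the reactant end of the path, and the saddle point has N3-C7 measuring 2.38 Å at the transition state. The forecast of 2.30 Å for N3-C7 came out 0.08 Å too short, which counts as a hit. The vibration that carries the ring over the top has a single imaginary frequency of 396i cm-1.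

How far have the bonds come at that point? A word on conventions is needed here: the charges are IAO charges and the bond orders are of Wiberg's kind, in the IAO basis, at B3LYP-D3(BJ)/def2-SVP. By that count, C2-C8 stands at 74% of its change in bond order at the transition state, and N3-C7 stands at 77% of its change in bond order. The calculation adds that N3-C7 and C2-C8 are about equally far along at the transition state, and it assigns a synchronicity of 0.98 at the transition state. The bonds that stay in the fragments respond as well: the saddle point shows C2-N5 with a bond order of 1.40 at the transition state, N3-N5 with a bond order of 1.28 and C7-C8 with a bond order of 2.28. Regarding the place of the saddle point on the path, the blind forecast that the transition state would be late holds: the transition state is late.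

That leaves your question about the energy. The convention comes before any value: the level is ωB97M-V/def2-TZVP//B3LYP-D3(BJ)/def2-SVP in the gas phase and the energies are given in electronic energy, unless something else is named; a barrier is counted from the minimum at the reactant end of the path. The two fragments, still lying side by side at the end of the path, correspond to a 62.6 kcal/mol reaction energy in electronic energy between the minima at the two ends of the path at ωB97M-V/def2-TZVP//B3LYP-D3(BJ)/def2-SVP in the gas phase. For the climb itself three methods were applied to the same structures: keeping the structures of the saddle point and of the minima on both sides as B3LYP-D3(BJ)/def2-SVP gave them, the barrier in electronic energy above the minimum at the reactant end of the path in the gas phase is 75.6 kcal/mol at B3LYP-D3(BJ)/def2-SVP, 80.7 kcal/mol at M06-2X/def2-TZVP and 83.5 kcal/mol at ωB97M-V/def2-TZVP. Set against that last value, the blind forecast of 58.0 kcal/mol for the barrier in electronic energy above the minimum at the reactant end of the path at ωB97M-V/def2-TZVP//B3LYP-D3(BJ)/def2-SVP in the gas phase came out 25.5 kcal/mol too low.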